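The question is how high the barrier of the step `O=c1o[cH:2][cH:3][cH:7][cH:6]1.c1csc([C:1]#[CH:4])c1>>O=C1O[C@@H:2]2[CH:3]=[CH:7][C@H:6]1[CH:4]=[C:1]2c1cccs1` stands, how long the two forming bonds are at the transition state and where on the path that state lies.

The forecaster thought that the six-membered ring bearing the carbonyl group would act as the diene and that the alkyne would act as the dienophile. As drawn, from left to right, this step is a Diels-Alder reaction of a 2-pyrone with an alkyne. Partner A is `O=c1[cH:6][cH:7][cH:3][cH:2]o1`, which bears C2, C3, C6 and C7, and partner B is `[CH:4]#[C:1]c1cccs1`, which bears C1 and C4. The ring of partner A has six atoms, five carbons and one oxygen. C2 stands next to the ring oxygen, and C6 stands next to the carbonyl carbon. On partner B, C1 carries the thienyl ring and C4 carries the terminal hydrogen. Two bonds form, C6-C4 and C2-C1. The product, as drawn, has a double bond between C3 and C7 and another between C4 and C1, and the ester group now bridges C2 and C6.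

The forecaster reasoned that the ring would be a modestly electron-poor lactone and that the alkyne would carry only a mildly donating heteroaryl group. It argued that neither partner would be strongly polarized, so the orbital match should be poor. It reasoned that partner A would have to give up some of the stabilization of its ring on the way to the saddle point. It expected a further charge on the free energy for the freedom that two separate molecules lose on joining. It concluded that the barrier should reflect the poor match, the cost to the ring and that further charge.

The forecaster reasoned that the two new bonds should not grow evenly. It reasoned that the thienyl group on C1 should hinder the approach of that carbon. It argued that the same group should spread out any developing charge or radical character at C1, so the bond to C1 should lag. It judged that the unhindered C4 should pair readily with C6 next to the carbonyl carbon, so C6-C4 should be the more advanced bond. It expected C2-C1 to be stretched beyond C6-C4 at the saddle point. It reasoned that the alkyne carbons should stay nearly linear and that the termini of the ring should only partly pyramidalize. It concluded that the transition state should be central along the path.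

The height of the barrier comes first, and energies are given in free energy (harmonic, 1 M) at B3LYP-D3(BJ)/def2-SVP in the gas phase, unless something else is named, and a barrier is counted from the separated molecules. Two frontier orbital pairings are open to the two molecules. The gap from the HOMO of partner A to the LUMO of partner B at B3LYP-D3(BJ)/def2-SVP, 5.5 eV, is larger than the gap from the HOMO of partner B to the LUMO of partner A at B3LYP-D3(BJ)/def2-SVP, 4.4 eV. To reach the saddle point the molecules must bend out of their relaxed shapes. Each partner pays for that, and the calculation finds an electronic distortion energy of partner A of 19.3 kcal/mol at B3LYP-D3(BJ)/def2-SVP in the gas phase and an electronic distortion energy of partner B of 15.0 kcal/mol at B3LYP-D3(BJ)/def2-SVP in the gas phase. The two then meet with an electronic interaction energy of -14.8 kcal/mol between the two distorted partners at the transition state at B3LYP-D3(BJ)/def2-SVP in the gas phase. On the electronic scale the climb comes to a barrier of 19.6 kcal/mol in electronic energy above the separated molecules at B3LYP-D3(BJ)/def2-SVP in the gas phase. The calculation also offers a barrier of 32.6 kcal/mol in free energy (harmonic, 1 M) above the separated molecules at M06-2X/6-31G(d)//B3LYP-D3(BJ)/def2-SVP in the gas phase. Next comes a barrier of 30.6 kcal/mol in free energy (harmonic, 1 M) above the separated molecules at PBE0-D3(BJ)/def2-TZVP//B3LYP-D3(BJ)/def2-SVP in the gas phase. Another estimate is a barrier of 35.3 kcal/mol in free energy (harmonic, 1 M) above the separated molecules at ωB97M-V/def2-TZVP//B3LYP-D3(BJ)/def2-SVP in the gas phase. The reference figure is a barrier of 30.8 kcal/mol in free energy (harmonic, 1 M) above the separated molecules at B3LYP-D3(BJ)/def2-SVP in the gas phase. The blind forecast of 37.0 kcal/mol for the barrier in free energy (harmonic, 1 M) above the separated molecules at B3LYP-D3(BJ)/def2-SVP in the gas phase came out 6.2 kcal/mol too high. For the whole step the calculation has a reaction energy of -21.3 kcal/mol in free energy (harmonic, 1 M) between the separate, relaxed molecules of the two sides at B3LYP-D3(BJ)/def2-SVP in the gas phase.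

On the route itself, the path has a single stage. The optimised saddle point has C6-C4 at 2.12 Å at the transition state. The forecast of 2.10 Å for C6-C4 came out 0.02 Å too short, which counts as a hit. The second new bond stands with C2-C1 at 2.32 Å. The forecast of 2.45 Å for C2-C1 came out 0.13 Å too long, which counts as a hit. In the finished molecule the two bonds appear with C6-C4 at 1.52 Å at the product end of the path and C2-C1 at 1.53 Å.

Lengths alone leave the position on the path open, and bond orders come in here. By bond order is meant the Wiberg bond order in the IAO basis, by charge the IAO charge. The two forming bonds show a C6-C4 bond order of 0.39 at the transition state and a C2-C1 bond order of 0.29. Within the ring of partner A the computed structure has a C7-C3 bond order of 1.44, a C6-C7 bond order of 1.36 and a C3-C2 bond order of 1.41. The alkyne of partner B shows a C4-C1 bond order of 2.35. C6-C4 has covered 39% of the way to its product bond order, and C2-C1 has covered 30% of the way to its product bond order. On average the two forming bonds stand at 34% of their change in bond order. As for the position of the saddle point on the path, the blind forecast that the transition state would be central does not hold: this is an early transition state.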